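Which bonds change between which atoms in this step, and what barrier does the calculation give for it? In `COC(OC)[C:3]#[C:5][CH2:6][O:4][S:8]C>>COC(OC)[C:3](=[C:5]=[CH2:6])[S@:8](C)=[O:4]`, the alkyne carbon C3 bears a dimethoxymethyl group, and its partner C5 bears the methylene carbon C6. C6 carries O4, and O4 is singly bonded to S8, which bears a methyl group. The step drawn here, read from left to right, is a [2,3]-sigmatropic rearrangement of a propargylic sulfenate to an allenyl sulfoxide. The reactant is an open chain in which C3, C5, C6, O4 and S8 are linked in that order. C3-S8 forms, joining the sulfur to the carbon that holds the dimethoxymethyl group, and C6-O4 breaks. C3-C5 drops from a triple to a double bond, C5-C6 rises to a double bond, and O4-S8 rises to a double bond. At the saddle point the reacting atoms form a ring of five atoms. The product is an allene with a terminal methylene at C6; C3 now bears the sulfur, and S8 is a stereocentre bearing O4 and the methyl group. Electronic energies in the gas phase, barriers from the reactant at its lowest located minimum; both levels on geometries from B3LYP-D3(BJ)/def2-SVP. 22.7 kcal/mol at B3LYP/def2-SVP, 19.2 kcal/mol at B3LYP-D3(BJ)/def2-SVP: this step's barrier moves by -3.5 kcal/mol between the two. In its class, 138 steps computed alike, the same change comes to -2.6 kcal/mol in the median and to between -3.9 kcal/mol and -0.5 kcal/mol in eight of ten: this step lies inside that span. The B3LYP-D3(BJ)/def2-SVP barrier of a next step computed alike is estimated from its B3LYP/def2-SVP barrier by adding the class's median, and 2.1 kcal/mol is the allowance: eight of ten or more of the steps counted came within the allowance. This step's own barriers, 22.7 kcal/mol at B3LYP/def2-SVP and 19.2 kcal/mol at B3LYP-D3(BJ)/def2-SVP, differ by 3.5 kcal/mol; the sum with the median is 20.1 kcal/mol, 0.9 kcal/mol the distance left: within the allowance. This step is not among the 138 steps counted.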